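Look at what the ring carries in `FC(F)[C:5]1=[CH:10][CH2:9][CH:2]=[CH:1][CH2:8]1>>FC(F)[c:5]1[cH:10][cH:9][cH:2][cH:1][cH:8]1.[H][H]`: a difluoromethyl group on C5, and hydrogens alone on C8 and C9, the two methylene carbons. As drawn, from left to right, this step is a loss of dihydrogen from a cyclohexa-1,4-diene to an arene.

So what does the left-hand molecule hold? A ring of six carbons, with a double bond between C10 and C5 and another between C1 and C2. The two methylene carbons stand between those double bonds: C8 links C5 to C1, and C9 links C10 to C2.

Which hydrogens go? H8 from C8 and H9 from C9, one from each methylene carbon. Each of those carbons keeps its second hydrogen, which carries no label.

Now the neighbours. What stands next to C8? On one side C5, with the difluoromethyl group, and on the other C1, which bears one hydrogen. And next to C9? C10 and C2, each with one hydrogen. So the two carbons that give up hydrogen differ in their surroundings as drawn: the substituted carbon C5 is a direct neighbour of C8, and it stands two bonds from C9.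

What about the group itself? It is one carbon bearing two fluorines and a hydrogen, attached to C5, and you find it drawn the same way on the right-hand side, on the ring carbon with the same label.

Which bonds change? Two bonds break, H9-C9 and C8-H8, and one forms, H9-H8. That new bond makes the small molecule on the right, dihydrogen. The ring answers at all six of its bonds. C9-C10, C9-C2, C5-C8 and C8-C1 are drawn single on the left and gain double-bond character on the right. C10-C5 and C1-C2 are the two bonds drawn double on the left, and on the right they are ring bonds of the same drawn kind as the other four.

What is left on the right? An arene ring with the group on C5 and five ring hydrogens in place of seven.

Which atoms do you watch along the path? H9 and H8, and the two carbons they leave, C9 and C8.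

At B3LYP-D3(BJ)/def2-SVP in the gas phase: electronic energies, counted from the minimum at the reactant end of the path; a bond's progress is the share made of its change in Wiberg bond order between the path's two ends. The step has a barrier of 48.1 kcal/mol and a reaction energy of -0.7 kcal/mol. The saddle point in numbers: H9-H8 1.03 Å (bond order 0.43), H9-C9 1.51 Å (bond order 0.45) and C8-H8 1.50 Å (bond order 0.46). The 45 steps of its class, computed alike, have a median of 47% for how far the three forming and breaking bonds have come at the saddle point, and eight of ten lie between 46% and 48%; here it is 48% on the mean: this step lies at the upper edge of that span. Halved at the median of their reaction energies, -3.4 kcal/mol, these steps show a median of 46% at the saddle points of the more downhill half and of 48% in the other half: in this class the bonds have come less far at the saddle points of the more downhill steps; this step is of the less downhill half. Its class beside two others computed alike, in the order of their median reaction energies; each gives that median and the median of how far the bonds have come at the saddle points: 145 steps of the kind a 1,3-dipolar cycloaddition of an azide to an alkyne: -66.6 kcal/mol, 22%; 342 steps of the kind a [2+2] cycloaddition of a ketene with a carbonyl compound to a beta-lactone: -30.7 kcal/mol, 34%; this step's own class, 45 steps: -3.4 kcal/mol, 47%. B3LYP-D3(BJ)/def2-SVP puts this step's reaction energy too low: on the same geometries ωB97M-V/def2-TZVP gives +2.8 kcal/mol. In electronic energy the step is therefore uphill, not downhill. At ωB97M-V/def2-TZVP the median reaction energy for this step's class would be about 0 kcal/mol in place of -3.4 kcal/mol.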